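In the reactant `C[CH2:3][N:1](O)[CH:6]=[O:5]`, a formamide, the nitrogen N1 carries three groups: an ethyl group, joined through its methylene carbon C3; a hydroxyl group; and the formyl group, whose carbon C6 is double-bonded to the oxygen O5. Two carbons bearing hydrogen therefore stand next to N1. C3 holds a methyl group and two hydrogens, one of them H3, and C6 holds one hydrogen of its own besides O5. The step as drawn is `C[CH2:3][N:1](O)[CH:6]=[O:5]>>C/[CH:3]=[N:1]\O.[CH2:6]=[O:5]`. Steps of two public data sets, computed anew, with the same pattern of forming, breaking and order-changing bonds between the same elements make up its class.

One molecule gives two in this step. H3 passes from C3 to C6: the C3-H3 bond breaks and a new C6-H3 bond forms. N1-C6 breaks in the same step, and this separates the formyl carbon from the nitrogen. Two bonds thus break and one forms. C6-O5 is drawn as a double bond on both sides of the arrow. The hydroxyl group on N1 and the methyl group on C3 are spectators in the drawn change, and no structure carries a formal charge. At the saddle point, four of the five named atoms form a ring, made up of C3, H3, C6 and N1, and O5 stands outside that ring. One product is the oxime of acetaldehyde, `C/[CH:3]=[N:1]\O`, in which C3-N1 rises to a double bond and C3 keeps one hydrogen and the methyl group. The other product is formaldehyde, `[CH2:6]=[O:5]`, whose carbon C6 now bears the former H3 as its second hydrogen.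

Geometries from B3LYP-D3(BJ)/def2-SVP; on them electronic energies in the gas phase, barriers from the minimum at the reactant end of the path. -0.7 kcal/mol: by so much this step's barrier moves from B3LYP/def2-SVP, 82.0 kcal/mol, to B3LYP-D3(BJ)/def2-SVP, 81.3 kcal/mol. The class's own record, 86 steps computed alike: a median move of -0.3 kcal/mol, eight of ten from -0.7 kcal/mol to +0.2 kcal/mol: this step lies at the lower edge of that span. Between B3LYP/def2-SVP and B3LYP-D3(BJ)/def2-SVP the class's median move is small, -0.3 kcal/mol: on a next step of this class computed alike it is the allowance that counts: 0.5 kcal/mol around the barrier at B3LYP/def2-SVP with the median added, as in eight of ten or more of these steps. For this step too the sum came within the allowance: 81.7 kcal/mol, 0.4 kcal/mol from its barrier at B3LYP-D3(BJ)/def2-SVP; taken as it is, the barrier at B3LYP/def2-SVP misses that at B3LYP-D3(BJ)/def2-SVP by 0.7 kcal/mol; this step is one of the 86 steps counted.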